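`N#CCC[CH2:7][OH:8]`

Student: What happens to this molecule in the step, and how much does its barrier depend on the calculation used?

Tutor: Begin with what is drawn at the reacting atoms. C7 is the end carbon of a chain and carries the hydroxyl oxygen O8, a methylene group and two hydrogens, one of them H7; O8 carries H8. The step as drawn is `N#CCC[CH2:7][OH:8]>>[H][H].N#CCC[CH:7]=[O:8]`. The bonds that change in this step: a hydrogen-hydrogen bond forms, a carbon-hydrogen bond breaks, a hydrogen-oxygen bond breaks and a carbon-oxygen single bond becomes a double bond; the members of its class, steps that start from one molecule, drawn from two public data sets and recomputed here, share this pattern. Of a structure only the changing bonds, and which of them have an atom in common, decide on membership; 9 non-hydrogen atoms is the largest member's size.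

The reactant is a primary alcohol with a cyano group at the other end of its chain, and two methylene groups stand between C7 and the carbon of that cyano group. C7 and O8 are bonded to each other, so H7 and H8 start on neighbouring atoms. One molecule stands on the left of the arrow and two on the right. The C7-H7 bond breaks, the O8-H8 bond breaks, and the new H8-H7 bond forms. At the saddle point C7, O8, H8 and H7 form a ring of four atoms. The products are a hydrogen molecule and an aldehyde, in which the O8-C7 bond has risen to a double bond, C7 bears one hydrogen and O8 bears none.

Gas phase, electronic energies, barriers from the minimum at the reactant end of the path; the geometries come from B3LYP-D3(BJ)/def2-SVP. From B3LYP-D3(BJ)/def2-SVP to ωB97M-V/def2-TZVP this step's barrier goes from 87.9 kcal/mol to 90.3 kcal/mol: by +2.4 kcal/mol. Of its class 106 steps are computed alike: for them that move has a median of +2.6 kcal/mol, and eight of ten lie between +1.9 kcal/mol and +5.4 kcal/mol: this step lies inside that span. A median move of +2.6 kcal/mol is less than the scatter around it: the allowance counts for more than the median; for a next step computed alike expect the barrier at ωB97M-V/def2-TZVP within 2.8 kcal/mol of its barrier at B3LYP-D3(BJ)/def2-SVP plus the class's median: eight of ten or more of the counted steps lay inside. This step's own two misses: 2.4 kcal/mol with nothing added, 0.2 kcal/mol with the median added (90.5 kcal/mol against 90.3 kcal/mol); the second is within the allowance. The 106 steps counted include this step.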